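I begin with the bonds that change in this step: `[Pd+:3]<-1(<-[P:4](C)(CC[P:5]1(C)C)C)[C@H:2](C(OC)=O)[CH2:6]c1cc2CCN(C[C@@H](c2cc1O)CCC)C>>[PdH+:3]<-1<-2(<-[P:5](C)(CC[P:4]2(C)C)C)<-[CH:2](=[CH:6]1c1c(cc2c(CCN(C)C[C@@H]2CCC)c1)O)C(OC)=O`. As drawn, Pd3-H6 forms, and C6-H6 breaks; C6 joins Pd3 as part of the bound alkene. What happens here is a beta-hydride elimination at cationic palladium. What sits on the metal? In the starting complex Pd3 bears bis(dimethylphosphino)ethane. Both energies and geometries were obtained with a neural network potential, OrbMol v2. Both phosphorus atoms sit on Pd3, and their bridge closes a ring with it. The last site belongs to C2, which carries a methyl ester. C2 is bonded to C6, and C6 carries H6 and an aryl ring with a hydroxyl group beside the attachment. That aryl ring is fused to a second ring, which holds a nitrogen with a methyl group and a carbon with a propyl group. What charge does the whole carry? The system carries a single positive charge overall, and the counterion was left out. Now I list what the drawing leaves open. Does the metal already touch the departing hydrogen? At the start H6 and C6 are held by Pd3 in an agostic contact that is not drawn. Which sites do the groups take on the metal? On Pd3, C2 lies opposite P4 at the start and the former H6 opposite P5 at the end, and no rearranged form was calculated. How does the alkene stand once it has formed? At the end the two groups on the bound alkene stand on opposite sides of the double bond. Next I follow H6 on its way across. In the first minimum C6-H6 is 1.18 Å, at the saddle point 1.73 Å. Pd3-H6 is 1.60 Å at the transition state and 1.58 Å in the second minimum. What happens to the hold on C6? Pd3-C6 passes from 2.37 Å in the first minimum to 2.30 Å at the saddle. And the hold on C2? Pd3-C2 runs from 2.05 Å in the first minimum to 2.14 Å in the transition state and to 2.30 Å in the second minimum. Between those two carbons, what does the bond do? C2-C6 is 1.50 Å in the first minimum, 1.41 Å at the saddle point and 1.37 Å in the second minimum. Do the phosphorus atoms respond? Pd3-P4 passes from 2.33 Å through 2.27 Å at the transition state to 2.22 Å. In the first minimum Pd3-P5 is 2.25 Å, at the transition state 2.32 Å, in the second minimum 2.35 Å. I turn to the energies. OrbMol v2 aims to copy ωB97M-V/def2-TZVPD, and a small network trained at that level on like steps corrected its electronic energies. How far above the start does the top of the path lie? The zero is the starting minimum, with gas-phase electronic energy, unless said otherwise. I find a saddle point 5.2 kcal/mol above the start in electronic energy. One initial conformer underlies the barrier. Where does the path finish? The step ends 2.0 kcal/mol above its start in electronic energy. Zero-point energy is not part of the electronic energies, and a hydrogen moves in this step. Thermal terms come from the potential without the correction. With those terms added, I get 3.8 kcal/mol as the free energy of activation at 298 K and one atmosphere (Grimme's treatment of low modes). In free energy at 298 K the end lies at 2.4 kcal/mol against the start. Just this step of the cycle was computed.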